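On first seeing the two structures, the forecaster thought of one crowded event in which a hydrogen hops between neighbouring carbons while a nitrogen adds to a carbon that never carried a double bond. That much can be read from the drawing. Partner A is `[H]/[N:6]=[CH:1]\[CH3:2]`, which bears C1, C2, H2 and N6, and partner B is `N[NH:7]N`, which bears H7 and N7. The whole change is `[H]/[N:6]=[CH:1]\[CH3:2].N[NH:7]N>>N[N:7](N)[CH2:2][CH2:1][NH2:6]`. Three bonds form: C1-H2 forms, C2-N7 forms and N6-H7 forms. Two bonds break: C2-H2 breaks and N7-H7 breaks. The product `NCCN(N)N` is a saturated chain with a primary amine at one end and the three-nitrogen unit at the other.

The forecaster reasoned that the amino groups on N7 should make that nitrogen a fair nucleophile and should loosen its grip on H7. It thought that N6 would accept a proton readily, so the hand-over of H7 from N7 to N6 should be the cheap part and should have come a good way by the top of the hill. The forecaster pictured the hydrogen bridge between C2 and C1 as the costly part, and it expected H2 to hang roughly midway between the two carbons. The forecaster argued that a methyl carbon-hydrogen bond would have to be given up with no conjugation in the skeleton to spread charge, so the price should be that of a multi-hydrogen shuffle on a plain alkyl chain. It reasoned that the nitrogen-to-carbon bond and the hydrogen shift would both need to be developed before the new bond paid anything back, so the transition state should be central.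

Now to the computed saddle point, where the reacting atoms form a ring of six atoms. The migrating hydrogen is the natural place to start. The optimised structure has C1-H2 measuring 1.25 Å at the transition state, against C1-H2 measuring 1.10 Å at the product end of the path. The blind forecast of 1.35 Å for C1-H2 at the transition state was 0.10 Å too long, which counts as a hit. On the other side of the bridge, the bond that H2 is leaving shows C2-H2 measuring 1.67 Å, set against C2-H2 measuring 1.10 Å at the reactant end of the path. At the transition state, H2 thus lies further towards C1 than the roughly midway position that the forecaster expected.

The second hydrogen is H7, which travels between the two nitrogens. Here the calculation finds N6-H7 measuring 1.98 Å at the transition state, and the bond it comes from appears as N7-H7 measuring 1.06 Å. As for that distance to N6, the forecast of 1.28 Å for N6-H7 was 0.70 Å too short. The heavy-atom contact comes out as C2-N7 measuring 2.07 Å, to be read beside C2-N7 measuring 1.46 Å at the product end of the path.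

Lengths are one way of asking how far each bond has come; bond orders are another. For what follows, charges are IAO charges and bond orders are Wiberg bond orders in the IAO basis, at B3LYP-D3(BJ)/def2-SVP. For the hydrogen bridge, C2-H2 has covered 74% of the way to its product bond order at the transition state, and C1-H2 has covered 62% of the way to its product bond order. For the new bond from nitrogen to carbon, C2-N7 has covered 36% of the way to its product bond order. For the hand-over of H7, N7-H7 has covered 13% of the way to its product bond order, and N6-H7 has covered 11% of the way to its product bond order. The sequence is given directly: along the path C2-H2 changes before N7-H7, and along the path N6-H7 lags behind C1-H2. Even so, along the path the bonds change in one stage. Over the whole set, the several forming and breaking bonds have made 39% of their change in bond order on average at the transition state. On where the saddle point lies between the two ends, the blind forecast that the transition state would be central does not hold: this is an early transition state.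

N6 takes up H7 in the end, and its charge can be followed along the way. The computed values are a charge of -0.44 e on N6 at the reactant end of the path and a charge of -0.68 e on N6 at the transition state.

That leaves the height of the hill. A word on bookkeeping: barriers are counted from the separated molecules; unless something else is named they are given in electronic energy, in the gas phase, at ωB97M-V/def2-TZVP//B3LYP-D3(BJ)/def2-SVP. With the functional used for the geometries themselves, the result is a 74.9 kcal/mol barrier in electronic energy above the separated molecules at B3LYP-D3(BJ)/def2-SVP in the gas phase. A second functional on the same geometries yields an 81.7 kcal/mol barrier in electronic energy above the separated molecules at M06-2X/def2-TZVP//B3LYP-D3(BJ)/def2-SVP in the gas phase. The reference value is an 81.3 kcal/mol barrier in electronic energy above the separated molecules at ωB97M-V/def2-TZVP//B3LYP-D3(BJ)/def2-SVP in the gas phase. The blind forecast of 50.0 kcal/mol for the barrier in electronic energy above the separated molecules at ωB97M-V/def2-TZVP//B3LYP-D3(BJ)/def2-SVP in the gas phase was 31.3 kcal/mol too low.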